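In `C/[CH:6]=[N:3]\[CH:4](O)[N:8](C)C>>C[CH:6](/[N:3]=[CH:4]/O)[N:8](C)C`, the drawing puts a methyl group and one hydrogen on C6, and a hydroxyl group, a dimethylamino group and one hydrogen on C4, while N3 between them carries no hydrogen. In this step a carbon-nitrogen bond forms, a carbon-nitrogen bond breaks, a carbon-nitrogen single bond becomes a double bond and a carbon-nitrogen double bond becomes a single bond; the steps of its class, steps that start from one molecule, taken from a public data set and computed anew, all share this pattern of bonds between the same elements. The sorting looks at the changing bonds and at which of them share an atom, at nothing beyond in the molecule; the members hold up to 10 non-hydrogen atoms.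

The reactant is an open-chain, uncharged imine. C6 and N3 are joined by a double bond, and a single bond links N3 to C4. C4 is a saturated carbon holding two groups through oxygen and N8, besides its bond to N3. N8 is an amine nitrogen with two methyl groups, and C4 is its only reacting neighbour as drawn. Counted along the chain, N8 stands three bonds away from C6. The dimethylamino group changes carbon in this step: N8-C6 forms and C4-N8 breaks. C6-N3 drops to a single bond, and C4-N3 rises to a double bond. At the saddle point C6, N3, C4 and N8 form a ring of four atoms. In the product C6 is a saturated carbon holding two nitrogens, and C4 is a doubly bonded carbon holding the hydroxyl group and one hydrogen.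

The geometries come from B3LYP-D3(BJ)/def2-SVP; the barriers, electronic energies in the gas phase, count from the minimum at the reactant end of the path. This step's barrier is 47.9 kcal/mol at B3LYP-D3(BJ)/def2-SVP and 47.4 kcal/mol at ωB97M-V/def2-TZVP: it moves by -0.5 kcal/mol. The class's own record, 116 steps computed alike: a median move of -1.3 kcal/mol, eight of ten from -3.4 kcal/mol to +0.4 kcal/mol: this step lies inside that span. The class moves by -1.3 kcal/mol in the median, by less than its allowance; on a single step the median may help or not; what carries over to a next step computed alike is the barrier at B3LYP-D3(BJ)/def2-SVP plus the class's median, with an allowance of 2.1 kcal/mol, as an estimate of the barrier at ωB97M-V/def2-TZVP: the sum lay that near in eight of ten or more of the steps counted. Taken as it is, this step's barrier at B3LYP-D3(BJ)/def2-SVP misses the one at ωB97M-V/def2-TZVP by 0.5 kcal/mol; with the median added the sum reads 46.6 kcal/mol and misses by 0.8 kcal/mol: within the allowance; here the barrier at B3LYP-D3(BJ)/def2-SVP taken as it is lies nearer than the sum. This step belongs to the 116 steps counted.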